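`[CH2:2]=[N+:8]=[N-:1].CCO[C:4]#[CH:7]>>CCO[C:4]1=[CH:7][CH2:2][N:8]=[N:1]1`

`[CH2:2]=[N+:8]=[N-:1].COC[C:4]#[CH:7]>>COC[C:4]1=[CH:7][CH2:2][N:8]=[N:1]1`

The two reactions shown share their class: either one, taken from left to right as drawn, is a 1,3-dipolar cycloaddition of a diazo compound to an alkyne.

The one change between the two reactions is the group on C4: the ethoxy member carries an ethoxy group there, the methoxymethyl member a methoxymethyl group. On the left-hand side of each reaction stand two molecules: diazomethane, with C2 bonded to N8 and N8 to the terminal N1, and an alkyne, whose triple bond joins C4 to the terminal C7. On the right-hand side stands one molecule, with a ring of five atoms: C4, C7, C2, N8 and N1. The right-hand side has two bonds that the left-hand side has not, C2-C7 and N1-C4. No two bonded atoms are parted: C7-C4 is triple on the left and double on the right, C2-N8 double on the left and single on the right, and the formal charges on N8 and N1 are gone. On both sides the group stands directly on C4, an atom whose bonds change, attached through oxygen in the ethoxy member and through a methylene carbon in the methoxymethyl member.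

Two reaction energies within 1.0 kcal/mol of each other are too close to call; otherwise the more negative one is named as the lower; only the kind of energy changes; level and medium stay B3LYP-D3(BJ)/def2-SVP and the gas phase; a reaction energy is, for both members, the difference between the separate, relaxed molecules of the two sides, left-hand side subtracted from right-hand side; the same structures, optimised at B3LYP-D3(BJ)/def2-SVP, are used for both kinds of energy, and the harmonic frequencies come from that level; the conditions behind a free energy are an ideal gas at 1 atm for each molecule, and 298.15 K; two molecules end as one in both reactions: translation and rotation are given up for vibration, a loss of entropy that the free energy counts and the electronic energy does not.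

Taken in electronic energy, the reaction energy is -64.1 kcal/mol in the ethoxy member's case and -56.9 kcal/mol in the methoxymethyl member's, so that the ethoxy member lies 7.2 kcal/mol lower.

The ethoxy member has a reaction energy of -46.5 kcal/mol in free energy, the methoxymethyl member one of -39.8 kcal/mol, so that the ethoxy member lies 6.7 kcal/mol lower.

On paper, the methoxymethyl member's reaction forwards and the ethoxy member's backwards add up to an exchange, whose energy is the methoxymethyl member's reaction energy less the ethoxy member's.

Between electronic energy and free energy the shifts in reaction energy are +17.6 kcal/mol for the ethoxy member, +17.1 kcal/mol for the methoxymethyl member; the difference was +7.2 kcal/mol and becomes +6.7 kcal/mol: a change of 0.5 kcal/mol.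

Within the class (566 counted pairs from 491 reactions), a pair's difference changes by a median of 0.6 kcal/mol, against 17.7 kcal/mol for a reaction energy alone, both as sizes; in eight pairs out of ten the change is 1.3 kcal/mol or less; a lower member can be named in electronic energy in 448 pairs: in free energy the same member is lower in 392, the other in none, and the call is too close in 56; this pair is one of the pairs counted for the class.

Given a further pair from this class, the difference in electronic energy is kept as the estimate in free energy, with 1.3 kcal/mol either way covering eight cases out of ten; in 392 of the 448 ranked pairs the lower member stays the same; for a single reaction energy the median shift is 17.7 kcal/mol: at least twice a difference's 0.6 kcal/mol; the accuracy of the harmonic treatment is not what these counts test.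

The rule, applied to this pair, misses by 0.5 kcal/mol, within the 1.3 kcal/mol allowed; in electronic energy as in free energy, the lower reaction energy belongs to the ethoxy member.

How often such an estimate holds was counted on some computed cases of the class; for further cases it may hold less often.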